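The forecaster had the structures and the list of changing bonds in front of it, and no computed number. The reaction as drawn is `c1n(ccc1)-c1c(cccc1)/[CH:11]=[N:5]/c1ccc(cc1)F.[CH:6]1COCC[C:9]=1[N:2]1CCC[C@H]1[C:1](=O)[OH:10]>>C1/[N+:2](=[C:9]2/[C@H:6](COCC2)[C@H:11]([NH:5]c2ccc(cc2)F)c2c(-n3cccc3)cccc2)[C@@H](CC1)[C:1](=O)[O-:10]`. What happens here is an addition of a proline enamine to an imine. In the substrate, N5 carries a para-fluorophenyl group and is double-bonded to C11, and the aryl ring on C11 bears an ortho pyrrolyl group. In the pyranone proline enamine, N2 stands on C9, C9 is double-bonded to C6, and the carboxylic acid group holds H10 on O10. The oxygen-containing ring of this partner has six atoms, and the nitrogen ring has five. Between the two drawn sides, C11-C6 and N5-H10 form and H10-O10 breaks. C9-C6 becomes single, N5-C11 becomes a single bond, and N2-C9 becomes a double bond. In the product, N2 bears a formal positive charge and O10 a formal negative one.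

From these structures the forecaster reasoned that C6 would attack C11 and that the acid would deliver H10 to N5 through a cyclic arrangement. The forecaster argued that the imine would be only moderately electrophilic on its own, so that acid activation of N5 should drive the step. The forecaster assumed that separated charges would be tolerable in the gas phase only if the acid neutralised the nitrogen as the new bond formed. The forecaster expected a poorly stabilised product in the gas phase and therefore a fairly late transition state. C11-C6 should then be well along toward bonding and clearly partial. The proton should be in flight, with H10-O10 stretched well beyond a normal hydroxyl length. The forecaster expected only part of the entropy cost of organising the ring to remain; the rest of the cost should come from lost conjugation and charge separation, partly offset by the acid-base pairing.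

Behind both geometries and energies stands a neural network potential, OrbMol v2. Values are gas-phase free energy (low modes after Grimme, 298 K, 1 atm), counted from the complex of both partners.

How high is the step? The calculation shows a barrier of 20.9 kcal/mol. The blind forecast of 14.0 kcal/mol for the barrier came out 6.9 kcal/mol too low. The step comes with a reaction energy of 4.6 kcal/mol from one end of the path to the other. Just one starting arrangement and conformer of the partners was followed.

Now the saddle point itself. The bond orders are Wiberg's, by GFN2-xTB. Around the enamine, the computed structure shows C9-C6 with a bond order of 1.37 in the transition state and N2-C9 with a bond order of 1.39. The imine and the carboxyl group contribute N5-C11 with a bond order of 1.38 and O10-C1 with a bond order of 1.44. The hydrogen H10 appears in N5-H10 with a bond order of 0.81 and H10-O10 with a bond order of 0.08. The carbon-carbon bond has C11-C6 with a bond order of 0.32.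

Its geometry comes next. The new bond has C11-C6 at 1.57 Å at the product end of the path, and the saddle point shows a C11-C6 length of 2.27 Å at the transition state. The guess of 2.05 Å for C11-C6 came out 0.22 Å too short.

Then the nitrogen side of the hydrogen: the product has N5-H10 measuring 1.02 Å at the path's end, and the saddle point has N5-H10 at 1.04 Å at the transition state. On the oxygen side, the acid of the reactants has an H10-O10 length of 0.98 Å at the start of the path, and the saddle point has H10-O10 at 1.69 Å in the transition structure. The forecast of 1.25 Å for H10-O10 was 0.44 Å too short. The potential was built to copy ωB97M-V with def2-TZVPD. The energy of the saddle point was lowered by three tenths of a kcal/mol, a correction fitted to DFT on related steps.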